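In `O=[S:6]1(=O)[CH2:3][CH:9]=[CH:8][CH:1]=[C:2](Oc2ccccc2)[CH2:10]1>>O=[S:6]=O.c1ccc(O[C:2](/[CH:1]=[CH:8]\[CH:9]=[CH2:3])=[CH2:10])cc1`, the bonds that have to break are C3-S6 and C10-S6, and the bonds that have to be made are double bonds between carbon atoms that are already joined. As drawn, from left to right, this step is a cheletropic loss of sulfur dioxide from a 2,7-dihydrothiepine 1,1-dioxide to a hexa-1,3,5-triene whose middle double bond is cis along the chain. The reactant is a seven-membered ring of S6, C3, C9, C8, C1, C2 and C10. S6 carries two doubly bonded oxygen atoms, and its two ring neighbours, C3 and C10, are methylene carbons. Between these two runs a stretch of four carbons with the double bonds C9-C8 and C1-C2, joined by the single bond C8-C1. C9, C8 and C1 each carry one hydrogen atom, and C2 carries a phenoxy group, bonded through its oxygen. C3 is attached to C9, a carbon with a hydrogen atom, whereas C10 is attached to C2, the carbon with the phenoxy group. The product side holds two molecules. One is sulfur dioxide, in which S6 is bonded to its two oxygen atoms and to no carbon. The other is an open chain of six carbons, with a methylene end at C3 and another at C10. In this chain C3-C9 rises to a double bond, C8-C1 rises to a double bond and C2-C10 rises to a double bond, while C9-C8 drops to a single bond and C1-C2 drops to a single bond. The phenoxy oxygen stands on the double bond C1-C2 in the reactant and on the double bond C2-C10 in the product. The two levels differ in how the energy is computed, not in the structures: the geometries are those of B3LYP-D3(BJ)/def2-SVP; the comparison is of electronic energies in the gas phase; a reaction energy is the difference between the separate, relaxed molecules of the two sides. For this step the calculation gives a reaction energy of 13.8 kcal/mol at B3LYP-D3(BJ)/def2-SVP and of 16.3 kcal/mol at B3LYP-D3(BJ)/def2-TZVP: a shift of +2.5 kcal/mol. Within the class, over 137 counted steps, the median shift is +3.2 kcal/mol, with eight of ten between +1.7 kcal/mol and +3.9 kcal/mol; among those counted, this step lies inside that span. Given a further step of the class, add 3.2 kcal/mol to the value at B3LYP-D3(BJ)/def2-SVP, and the result estimates that step's reaction energy at B3LYP-D3(BJ)/def2-TZVP, allowing 1.5 kcal/mol, as far as that span reaches from the median; it is the shift's spread that the margin measures: how near either level comes to the true value is another matter. Worked on this step, 13.8 kcal/mol plus 3.2 kcal/mol makes 17.0 kcal/mol, where B3LYP-D3(BJ)/def2-TZVP gives 16.3 kcal/mol, a gap of 0.7 kcal/mol, inside the margin.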